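`CC(=O)[C:3](C)=[N+:8]=[N-:2].CCN(C)[C:5]#[N:6]`

Five atoms make up the ring in which the bonds change: C3, N8, N2, N6 and C5, in the reaction `CC(=O)[C:3](C)=[N+:8]=[N-:2].CCN(C)[C:5]#[N:6]>>CCN(C)[C:5]1=[N:6][N:2]=[N:8][C@:3]1(C)C(C)=O`. The step drawn here, read from left to right, is a 1,3-dipolar cycloaddition of a diazo compound to a cyano group. C3-C5 and N2-N6 are the two new bonds that close this ring. C3-N8 drops to a single bond, and C5-N6, drawn triple in the cyano group, is drawn double in the product.

What has to be known before anyone quotes a barrier for this saddle point? Which kind of energy is meant, and from which zero is it counted? Does the figure stay put when either choice changes?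

The setting, unless another is named: electronic energy, ωB97M-V/def2-TZVP//B3LYP-D3(BJ)/def2-SVP, the gas phase, with a barrier measured from the separated molecules. In that setting the calculation gives the step a barrier of 24.3 kcal/mol in electronic energy above the separated molecules at ωB97M-V/def2-TZVP//B3LYP-D3(BJ)/def2-SVP in the gas phase.

What does zero-point energy do to that figure? The corrected count comes to a barrier of 25.8 kcal/mol in electronic energy with zero-point energy above the separated molecules at ωB97M-V/def2-TZVP//B3LYP-D3(BJ)/def2-SVP in the gas phase. Enthalpy is the next thing to check, and here the step has a barrier of 24.9 kcal/mol in enthalpy above the separated molecules at ωB97M-V/def2-TZVP//B3LYP-D3(BJ)/def2-SVP in the gas phase.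

The barrier that enters the rate of a step is the difference between the transition state and the species it is counted from, thermal and entropy terms included. For this step the calculation finds a barrier of 40.1 kcal/mol in free energy (harmonic, 1 atm) above the separated molecules at ωB97M-V/def2-TZVP//B3LYP-D3(BJ)/def2-SVP in the gas phase. Does the treatment of the low modes matter? With the treatment after Grimme, the step has a barrier of 40.3 kcal/mol in free energy (low modes after Grimme, 1 atm) above the separated molecules at ωB97M-V/def2-TZVP//B3LYP-D3(BJ)/def2-SVP in the gas phase. And what of the standard state? A change of standard state brings a barrier of 38.2 kcal/mol in free energy (harmonic, 1 M) above the separated molecules at ωB97M-V/def2-TZVP//B3LYP-D3(BJ)/def2-SVP in the gas phase. Both changes at once bring a barrier of 38.4 kcal/mol in free energy (low modes after Grimme, 1 M) above the separated molecules at ωB97M-V/def2-TZVP//B3LYP-D3(BJ)/def2-SVP in the gas phase.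

The zero still needs checking. The two partners also form a complex, and that minimum at the reactant end of the path is a starting point of its own. Counted from there, the step has a barrier of 32.1 kcal/mol in electronic energy above the complex of the two partners at ωB97M-V/def2-TZVP//B3LYP-D3(BJ)/def2-SVP in the gas phase. The same zero yields a barrier of 37.4 kcal/mol in free energy (harmonic, 1 M) above the complex of the two partners at ωB97M-V/def2-TZVP//B3LYP-D3(BJ)/def2-SVP in the gas phase.

How far apart do the two zeros lie? Counted from the complex of the two partners the barrier in electronic energy at B3LYP-D3(BJ)/def2-SVP in the gas phase is 10.0 kcal/mol higher than counted from the separated molecules. One caution: in a basis of this size each partner borrows the other's basis functions once the two are close, which lowers the complex and the transition state by a few kcal/mol against the separated molecules (basis-set superposition).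

Where does the step lead? The step has a reaction energy that comes to -7.6 kcal/mol in electronic energy between the minima at the two ends of the path at B3LYP-D3(BJ)/def2-SVP in the gas phase. The path has a reaction energy that comes to -12.9 kcal/mol in electronic energy between the minima at the two ends of the path at ωB97M-V/def2-TZVP//B3LYP-D3(BJ)/def2-SVP in the gas phase.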